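What happens to the barrier of this step when the kind of calculation changes, and what do I allow for on a step like it?

Start with the bonds in `[H]/N=[CH:6]\C.C[C:2](N)=[O:7]>>[H]/N=[C:6](\C)[C@:2](C)(N)[OH:7]`: C2-C6 and O7-H6 have to form, and C6-H6 has to break. What is called its class here: steps of two public data sets, computed anew, whose bonds form, break and change in order between the same elements and in the same pattern as this one's.

Now take the two molecules one at a time. The molecule on the left is the imine of acetaldehyde. Its carbon C6 carries a methyl group and the hydrogen H6, and a double bond joins C6 to a nitrogen that bears one hydrogen of its own. The molecule on the right is acetamide. Its carbonyl carbon C2 carries a methyl group and an amino group, and a double bond joins it to the oxygen O7. Neither molecule holds a ring, and neither carries a formal charge.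

The hydrogen H6 passes from C6 to O7, and C6 takes C2 as its new neighbour. The bond C2-O7 drops to a single bond. The carbon-nitrogen double bond at C6 is drawn on both sides of the reaction, and so is the amino group on C2. At the saddle point the reacting atoms C2, C6, H6 and O7 form a ring of four atoms.

In the product, C2 bears a methyl group, an amino group, the hydroxyl oxygen O7 and C6, four different neighbours, and it is drawn with one configuration. C6 bears its methyl group and its double bond to nitrogen, with C2 in the place of H6.

Counted from the separated molecules: electronic energies, gas phase, geometries from B3LYP-D3(BJ)/def2-SVP throughout. This step's barrier is 72.0 kcal/mol at M06-2X/def2-TZVP and 71.1 kcal/mol at ωB97M-V/def2-TZVP: it moves by -0.9 kcal/mol. Over 89 steps of the class, computed alike, that change has a median of +0.6 kcal/mol; its middle eight tenths run from -0.9 kcal/mol to +1.2 kcal/mol: this step lies at the lower edge of that span. A next step of this class computed alike: its barrier at M06-2X/def2-TZVP plus the class's median, give or take 1.5 kcal/mol, is what to expect at ωB97M-V/def2-TZVP: it held in eight of ten or more of these steps. For this step too the sum came within the allowance: 72.6 kcal/mol, 1.5 kcal/mol from its barrier at ωB97M-V/def2-TZVP; without the median added the miss is 0.9 kcal/mol; this step is itself among the 89 steps counted.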